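The forecaster could see the drawing of this step and the bonds that change, along with the level and the medium, and it saw none of the calculation's numbers. The step as drawn is `c1c[c:9]([C:8](=[O:5])[N-:4][Br:3])ccn1>>c1c[c:9]([N:4]=[C:8]=[O:5])ccn1.[Br-:3]`. As drawn, from left to right, this step is a Hofmann rearrangement of an N-haloamide anion to an isocyanate and a halide ion.

Start with the drawing. The reactant is a pyridine ring whose carbon C9, opposite the ring nitrogen, carries the carbonyl carbon C8. C8 holds the oxygen O5 and the nitrogen N4, and N4 bears the negative charge and the bromine Br3. On the product side N4 sits on the ring at C9, C8 is attached to N4 and double-bonded to O5, and bromine has left as bromide. On the drawing C9-N4 forms, while C9-C8 and N4-Br3 break. C8-N4 rises to a double bond. The ring thus moves from carbon to nitrogen, and the nitrogen gives up its bromine.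

The forecaster pictured the ring bridging C8 and N4 during the shift. It reasoned that electron density on the ring should help this bridging. The forecaster expected the ring nitrogen to draw density away from C9, and it expected this to make the shift slower. The forecaster thought that the anionic nitrogen should push strongly, and it expected the continuum to ease the departure of bromide. The forecaster concluded with one figure for the barrier from these opposing effects. At the saddle point C9-N4 was expected to be only partly made. N4-Br3 was expected to be stretched but still unsevered, since the migration should supply the push. The forecaster judged that neither change would be near completion, and it concluded that the transition state should be central.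

Now to the calculation, and to the energies. Here barriers are counted from the reactant at its lowest located minimum; unless something else is named they are given in electronic energy, in a conductor-like polarizable continuum model of water, at ωB97M-V/def2-TZVP//B3LYP-D3(BJ)/ma-def2-SVP (with p functions on hydrogen); the geometries were optimised in that medium too. The balance of the step comes to a -37.4 kcal/mol reaction energy in electronic energy between the separate, relaxed molecules of the two sides at ωB97M-V/def2-TZVP//B3LYP-D3(BJ)/ma-def2-SVP (with p functions on hydrogen) in a conductor-like polarizable continuum model of water. The climb to the saddle point comes out as a 22.1 kcal/mol barrier in electronic energy above the reactant at its lowest located minimum at ωB97M-V/def2-TZVP//B3LYP-D3(BJ)/ma-def2-SVP (with p functions on hydrogen) in a conductor-like polarizable continuum model of water. The blind forecast of 25.0 kcal/mol for the barrier in electronic energy above the reactant at its lowest located minimum at ωB97M-V/def2-TZVP//B3LYP-D3(BJ)/ma-def2-SVP (with p functions on hydrogen) in a conductor-like polarizable continuum model of water was 2.9 kcal/mol too high.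

Next come the distances. The ring's old tie to C8 shows C9-C8 measuring 1.53 Å at the reactant end of the path, then C9-C8 measuring 1.65 Å at the transition state. The new bond to the ring ends as C9-N4 measuring 1.38 Å at the product end of the path. At the saddle point the optimised structure has C9-N4 measuring 1.91 Å at the transition state. The forecast of 2.05 Å for C9-N4 was 0.14 Å too long, which counts as a hit. The bond to bromine starts from N4-Br3 measuring 1.93 Å at the reactant end of the path, and next comes N4-Br3 measuring 2.55 Å at the transition state. As to the leaving atom, the forecast of 2.30 Å for N4-Br3 was 0.25 Å too short.

The same two atoms can be followed by their electrons. By bond order is meant the Wiberg bond order in the IAO basis, by charge the IAO charge, at B3LYP-D3(BJ)/ma-def2-SVP (with p functions on hydrogen). The leaving atom carries a charge of -0.06 e on Br3 at the reactant end of the path, then a charge of -0.69 e on Br3 at the transition state. Its nitrogen partner has a charge of -0.57 e on N4 at the reactant end of the path, then a charge of -0.35 e on N4 at the transition state.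

The bonds themselves come next. The saddle point has C9-N4 with a bond order of 0.36, C9-C8 with a bond order of 0.62 and N4-Br3 with a bond order of 0.32. The two remaining bonds around C8 show C8-N4 with a bond order of 1.67 and O5-C8 with a bond order of 1.61.

How far has each bond come? C9-N4 has made 33% of its change in bond order, and C9-C8 has made 35% of its change in bond order. N4-Br3 has made 66% of its change in bond order. The three forming and breaking bonds have made 45% of their change in bond order on average. At the transition state, C9-C8 is less advanced than N4-Br3. Along the path N4-Br3 changes before C9-N4, and along the path the bonds change in one stage. The three bonds share a synchronicity of 0.76 at the transition state. On the position of the saddle point along the path, the blind forecast that the transition state would be central holds: the saddle point is central.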